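For the step `Cl/[CH:7]=[CH:8]/[CH:6]=[CH2:9].C/[CH:3]=[CH:5]/C=O>>C[C@H:3]1[C@@H:7](Cl)[CH:8]=[CH:6][CH2:9][C@@H:5]1C=O`, what barrier and what reaction energy does each of three levels of theory give?

At the saddle point the reacting atoms form a ring of six atoms: C7, C3, C5, C9, C6 and C8. The diene `[CH2:9]=[CH:6]/[CH:8]=[CH:7]/Cl` carries the chlorine on C7, and its chain runs over C8 and C6 to the methylene end C9, with double bonds C7-C8 and C6-C9. The dienophile `C/[CH:3]=[CH:5]/C=O` has the double bond C5-C3, with the methyl group on C3 and the formyl group on C5. Two bonds form: C9-C5 and C7-C3. C6-C8 rises to a double bond, while C9-C6, C8-C7 and C5-C3 each drop to a single bond. In the product `C[C@H:3]1[C@@H:7](Cl)[CH:8]=[CH:6][CH2:9][C@@H:5]1C=O` six carbons make up a ring, with the chlorine on C7, the methyl group on C3, the formyl group on C5 and the double bond between C8 and C6.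

As drawn, from left to right, this step is a Diels-Alder reaction.

The transition state is exo, with the formyl group s-cis to the C5-C3 double bond. The saddle point and the minima on both sides were optimised at B3LYP-D3(BJ)/def2-SVP. The other two levels, M06-2X/6-311+G(d,p) and ωB97M-V/def2-TZVP, are single points on those structures. What does each change of level do to the barrier? How high is the barrier at each level? And what reaction energy belongs to each?

Unless something else is named, barriers are counted from the separated molecules and given in electronic energy, in the gas phase, at B3LYP-D3(BJ)/def2-SVP.

The shifts come before the barriers, one functional after another. Taking the first of the two single-point levels, in electronic energy in the gas phase, the change from B3LYP-D3(BJ)/def2-SVP to M06-2X/6-311+G(d,p)//B3LYP-D3(BJ)/def2-SVP raises the barrier, counted from the separated molecules, by 3.7 kcal/mol. For the second of them, in electronic energy in the gas phase, the change from B3LYP-D3(BJ)/def2-SVP to ωB97M-V/def2-TZVP//B3LYP-D3(BJ)/def2-SVP raises the barrier, counted from the separated molecules, by 7.0 kcal/mol.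

Now the barriers themselves, in the same order of levels. Keeping the structures of the saddle point and of the minima on both sides as B3LYP-D3(BJ)/def2-SVP gave them, the barrier in electronic energy above the separated molecules in the gas phase is 11.9 kcal/mol at B3LYP-D3(BJ)/def2-SVP, 15.6 kcal/mol at M06-2X/6-311+G(d,p) and 18.9 kcal/mol at ωB97M-V/def2-TZVP.

The remaining question concerns the two ends of the path, with the diene and the dienophile as separate molecules on one side and the ring product on the other. The calculation gives a -41.7 kcal/mol reaction energy between the separate, relaxed molecules of the two sides, in electronic energy at B3LYP-D3(BJ)/def2-SVP in the gas phase. Next stands a -44.1 kcal/mol reaction energy between the separate, relaxed molecules of the two sides, in electronic energy at M06-2X/6-311+G(d,p)//B3LYP-D3(BJ)/def2-SVP in the gas phase. The series ends with a -42.8 kcal/mol reaction energy between the separate, relaxed molecules of the two sides, in electronic energy at ωB97M-V/def2-TZVP//B3LYP-D3(BJ)/def2-SVP in the gas phase.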